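Look with me at the ring of atoms in which the bonds change, and read it off the reaction `Cl[C:3](=[CH2:2])[CH:9]=[O:8].CO[CH:1]=[CH2:7]>>CO[C@H:1]1[O:8][CH:9]=[C:3](Cl)[CH2:2][CH2:7]1`. At the saddle point the reacting atoms form a ring of six, C2, C3, C9, O8, C1 and C7, and the transition state is exo, with methoxy as the reference group. What has to happen in that ring? Two bonds form. C2-C7 joins the methylene end of one molecule to the methylene end of the other, and O8-C1 joins the carbonyl oxygen to the carbon that carries the methoxy group. Meanwhile C3-C9 rises to a double bond, while C2-C3, C9-O8 and C7-C1 each drop to a single bond. Chlorine stays on C3. The step drawn here, read from left to right, is a hetero-Diels-Alder reaction of a heterodiene with an alkene.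

Where does the saddle point come from? It and the minima on both sides were optimised at B3LYP-D3(BJ)/def2-SVP, and every other level you meet today is a single point on those geometries. So two questions stand open. How high is the barrier at the geometry's own level, and how far does the number differ from level to level?

Energies are given in electronic energy at B3LYP-D3(BJ)/def2-SVP in the gas phase and a barrier is counted from the separated molecules, unless something else is named. For the geometry's own level, the calculation gives a 9.1 kcal/mol barrier above the separated molecules, in electronic energy at B3LYP-D3(BJ)/def2-SVP in the gas phase. Beside it you can write a reaction energy that comes to -36.2 kcal/mol between the separate, relaxed molecules of the two sides, in electronic energy at B3LYP-D3(BJ)/def2-SVP in the gas phase.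

Now take one functional after another, and within each, one basis set after another. What do you get from M06-2X/6-31G(d)? You get a 12.6 kcal/mol barrier above the separated molecules, in electronic energy at M06-2X/6-31G(d)//B3LYP-D3(BJ)/def2-SVP in the gas phase. Next to it stands a reaction energy that comes to -43.0 kcal/mol between the separate, relaxed molecules of the two sides, in electronic energy at M06-2X/6-31G(d)//B3LYP-D3(BJ)/def2-SVP in the gas phase. And the shift? Set against B3LYP-D3(BJ)/def2-SVP, M06-2X/6-31G(d)//B3LYP-D3(BJ)/def2-SVP raises the barrier, counted from the separated molecules, by 3.5 kcal/mol; both barriers are in electronic energy in the gas phase.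

Change the basis set, and you arrive at a 15.8 kcal/mol barrier above the separated molecules, in electronic energy at M06-2X/def2-TZVP//B3LYP-D3(BJ)/def2-SVP in the gas phase. The two sides of the reaction now show a reaction energy that comes to -37.1 kcal/mol between the separate, relaxed molecules of the two sides, in electronic energy at M06-2X/def2-TZVP//B3LYP-D3(BJ)/def2-SVP in the gas phase. As for the shift, set against B3LYP-D3(BJ)/def2-SVP, M06-2X/def2-TZVP//B3LYP-D3(BJ)/def2-SVP raises the barrier, counted from the separated molecules, by 6.7 kcal/mol; both barriers are in electronic energy in the gas phase.

What about PBE0-D3(BJ)/def2-SVP? Here you read a 7.5 kcal/mol barrier above the separated molecules, in electronic energy at PBE0-D3(BJ)/def2-SVP//B3LYP-D3(BJ)/def2-SVP in the gas phase. With it comes a reaction energy that comes to -45.1 kcal/mol between the separate, relaxed molecules of the two sides, in electronic energy at PBE0-D3(BJ)/def2-SVP//B3LYP-D3(BJ)/def2-SVP in the gas phase. The shift is plain: set against B3LYP-D3(BJ)/def2-SVP, PBE0-D3(BJ)/def2-SVP//B3LYP-D3(BJ)/def2-SVP lowers the barrier, counted from the separated molecules, by 1.6 kcal/mol; both barriers are in electronic energy in the gas phase.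

Take PBE0-D3(BJ)/def2-TZVP, and you find a 9.9 kcal/mol barrier above the separated molecules, in electronic energy at PBE0-D3(BJ)/def2-TZVP//B3LYP-D3(BJ)/def2-SVP in the gas phase. Its partner is a reaction energy that comes to -39.8 kcal/mol between the separate, relaxed molecules of the two sides, in electronic energy at PBE0-D3(BJ)/def2-TZVP//B3LYP-D3(BJ)/def2-SVP in the gas phase. For the shift, set against B3LYP-D3(BJ)/def2-SVP, PBE0-D3(BJ)/def2-TZVP//B3LYP-D3(BJ)/def2-SVP moves the barrier, counted from the separated molecules, by 0.8 kcal/mol: the two values count as about the same; both barriers are in electronic energy in the gas phase.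

One level remains, ωB97X-D/def2-TZVP. What does it give? It gives a 16.2 kcal/mol barrier above the separated molecules, in electronic energy at ωB97X-D/def2-TZVP//B3LYP-D3(BJ)/def2-SVP in the gas phase. You also note a reaction energy that comes to -34.8 kcal/mol between the separate, relaxed molecules of the two sides, in electronic energy at ωB97X-D/def2-TZVP//B3LYP-D3(BJ)/def2-SVP in the gas phase. Write down the shift as well: set against B3LYP-D3(BJ)/def2-SVP, ωB97X-D/def2-TZVP//B3LYP-D3(BJ)/def2-SVP raises the barrier, counted from the separated molecules, by 7.1 kcal/mol; both barriers are in electronic energy in the gas phase.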